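Which bonds have to be made and broken in `C[C:9](/[CH:4]=[C:1](/C(=O)C(F)(F)F)[CH:8]=[CH2:5])=[C:2]=O>>C[C:9]1=[CH:4][C:1](C(=O)C(F)(F)F)=[CH:8][CH2:5][C:2]1=O`, and what does the calculation give for this step?

As drawn, from left to right, this step is a six-electron ring closure of a dienylketene to a cyclohexa-2,4-dienone.

C2-C5 is the one new bond, and it joins the ketene carbon C2 to the methylene end C5. No pair of atoms bonded on the reactant side comes apart on the product side. C2-C9 drops to a single bond, C4-C1 drops to a single bond and C8-C5 drops to a single bond, while C9-C4 rises to a double bond and C1-C8 rises to a double bond.

The reactant is an open chain. At one end stands the ketene unit, with C2 doubly bonded to both C9 and its oxygen; C9 carries a methyl group and is joined to C4. C4 bears one hydrogen and is doubly bonded to C1, C1 carries the trifluoroacetyl group and is joined to C8, and C8 is doubly bonded to the terminal carbon C5.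

The product is a six-membered carbon ring with a ketone in it. There C2 is the ketone carbon, with C9 on one side and on the other C5, a ring methylene with two hydrogens.

All energies are electronic energies in the gas phase; only the level of the energy changes: the geometries are those of B3LYP-D3(BJ)/def2-SVP; reaction energies are differences between the minima at the two ends of the path.

This step's reaction energy is -30.6 kcal/mol at M06-2X/def2-TZVP and -32.3 kcal/mol at ωB97M-V/def2-TZVP: a shift of -1.7 kcal/mol.

In this class, with 67 steps counted, the shift has a median of -2.0 kcal/mol, eight of ten from -2.4 kcal/mol to -1.8 kcal/mol; this step, one of those counted, lies over that span.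

For a further step of this class, the class's rule gives its reaction energy at ωB97M-V/def2-TZVP as the one at M06-2X/def2-TZVP less 2.0 kcal/mol, usually to within 0.4 kcal/mol (how far the span above reaches from its median); the margin tells how well the one level can stand in for the other in this class, not how accurate either is.

This step by the rule: -30.6 kcal/mol less 2.0 kcal/mol comes to -32.6 kcal/mol; the calculation at ωB97M-V/def2-TZVP has -32.3 kcal/mol, 0.3 kcal/mol away, inside the margin; a step beyond the span's end nearer the median can still lie inside the margin, which is the span's longer side.

How often such an estimate holds was counted on some computed cases of the class; for further cases it may hold less often.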